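`C[C:6](=[O:2])[C@H:5](C(F)F)[SiH3:7]>>C/[C:6]([O:2][SiH3:7])=[CH:5]/C(F)F`

`C[C:6](=[O:2])[C@H:5](c1ccncc1)[SiH3:7]>>C/[C:6]([O:2][SiH3:7])=[CH:5]/c1ccncc1`

Each of the two reactions drawn here, read from left to right, is a 1,3-shift of a silyl group from carbon to oxygen.

The single change between the two structures is the group on C5: the difluoromethyl member carries a difluoromethyl group there, and the 4-pyridyl member carries a pyridine ring bonded through the carbon opposite its nitrogen. The rest of the two reactants is identical. Each reactant is a methyl ketone: C6 bears a methyl group and a double bond to O2, and its neighbour C5 bears one hydrogen, the silyl group through Si7, and the varied group. In both reactions Si7-O2 forms and Si7-C5 breaks, so the silyl group passes from C5 to O2, with C6 lying between these two atoms. In the same step C5-C6 rises to a double bond and C6-O2 drops to a single bond. The varied group therefore sits directly on a reacting atom, C5, the atom that gives up its bond to Si7. Each product is a silyl enol ether. In it, C6 holds the methyl group and O2, O2 holds the silyl group, and C5 holds one hydrogen and the varied group.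

For either member a barrier is the height above the reactant at its lowest located minimum; both media use one set of geometries, optimised in the gas phase; no lower barrier is named where the two lie within 1.0 kcal/mol; the kind of energy and the level stay the same throughout: electronic energy, at B3LYP-D3(BJ)/def2-SVP.

In the gas phase one finds a barrier of 34.2 kcal/mol for the difluoromethyl member and of 30.6 kcal/mol for the 4-pyridyl member; the 4-pyridyl member's is the lower by 3.6 kcal/mol.

For the difluoromethyl member the barrier in a conductor-like polarizable continuum model of acetonitrile is 33.9 kcal/mol, for the 4-pyridyl member it is 30.6 kcal/mol: the two lie 3.3 kcal/mol apart, and the 4-pyridyl member has the lower barrier.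

From the gas phase to the conductor-like model of acetonitrile the difluoromethyl member's barrier moves by -0.3 kcal/mol and the 4-pyridyl member's by 0.0 kcal/mol; the gap, the 4-pyridyl member's barrier less the difluoromethyl member's, goes from -3.6 kcal/mol to -3.3 kcal/mol: a move of 0.3 kcal/mol.

For the 150 pairs counted in this class, which 150 reactions make up, a gap moves by 0.5 kcal/mol in the median where a barrier moves by 0.7 kcal/mol (sizes alone), and by 1.0 kcal/mol or less in eight pairs of ten; 98 of the pairs have a gap that is called in the gas phase: in the conductor-like model of acetonitrile the order is kept in 89 of these, turned round in none and too close to call in 9; this pair is one of those counted.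

With a further pair of the class in view, the estimate of the gap in the conductor-like model of acetonitrile is the gap in the gas phase, to within 1.0 kcal/mol in eight cases of ten; the barriers themselves move somewhat further: 0.7 kcal/mol in the median against 0.5 kcal/mol, less than twice as far; the 1.0 kcal/mol comes from the spread of the gaps' moves and says nothing of the error of the continuum model.

With 0.3 kcal/mol, the move of this pair's gap lies within the allowance of 1.0 kcal/mol; the pair's order holds: the 4-pyridyl member has the lower barrier in the gas phase and in the conductor-like model of acetonitrile.

How often such an estimate holds was counted on some computed cases of the class; for further cases it may hold less often.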